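`Fc1ccccc1[C:8]#[N+:1][S-:2].C[C:6]#[C:7]Br`

Read as drawn, the reacting atoms carry three substituents: an ortho-fluorophenyl group on C8, a methyl group on C6 and a bromine atom on C7, as the reaction shows: `Fc1ccccc1[C:8]#[N+:1][S-:2].C[C:6]#[C:7]Br>>C[c:6]1[s:2][n:1][c:8](-c2ccccc2F)[c:7]1Br`. The step drawn here, read from left to right, is a 1,3-dipolar cycloaddition of a nitrile sulfide to an alkyne.

The nitrile sulfide `Fc1ccccc1[C:8]#[N+:1][S-:2]` holds a chain of three reacting atoms: C8 is joined by a triple bond to N1, and N1 by a single bond to S2. N1 carries a formal positive charge and S2 a formal negative charge. Neither N1 nor S2 bears a substituent, and the one group on this chain is the aryl ring on C8. The fluorine atom stands on that benzene ring at the position adjacent to the ring carbon bonded to C8. The alkyne `C[C:6]#[C:7]Br` has its triple bond between C6 and C7. C6 carries the methyl group and C7 the bromine atom, and these two substituents are all that the alkyne bears.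

For a discussion of this case, the drawings are precise on one matter: which atoms are joined at each end of the step. Two bonds form. C8-C7 forms between the aryl-bearing carbon and the bromine-bearing carbon. S2-C6 forms between the sulfur and the methyl-bearing carbon. No bond breaks. C8-N1, a triple bond in the nitrile sulfide, and C7-C6, a triple bond in the alkyne, both remain as bonds of the product, where each stands in the new ring. The sulfur-nitrogen link of the nitrile sulfide is kept as well.

The product `C[c:6]1[s:2][n:1][c:8](-c2ccccc2F)[c:7]1Br` is an isothiazole, a five-membered ring made up of S2, N1, C8, C7 and C6. Each substituent stays on the atom that bore it: the fluorophenyl group on C8, the bromine atom on C7 and the methyl group on C6. In the ring, C7 stands between the carbon with the aryl group and the carbon with the methyl group, and C6 is bonded to S2.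

Counted from the complex of the two partners, the energies are electronic, at B3LYP-D3(BJ)/def2-SVP in the gas phase; how far a bond has come is measured by the share made of its change in Wiberg bond order from end to end of the path. The step has a barrier of 17.8 kcal/mol and a reaction energy of -72.3 kcal/mol. The saddle point in numbers: C8-C7 2.37 Å (bond order 0.21) and S2-C6 2.73 Å (bond order 0.22). The 205 steps of its class, computed alike, have a median of 18% for how far the two forming bonds have come at the saddle point, and eight of ten lie between 16% and 20%; here it is 18% on the mean: this step lies inside that span. These steps split at their median reaction energy, -75.4 kcal/mol: the more downhill half has its saddle points at a median of 17%, the other half at 19%: in this class the bonds have come less far at the saddle points of the more downhill steps; this step is of the less downhill half. From class to class: of the 87 classes computed alike, the third whose median reaction energies are the most downhill (-107.9 kcal/mol to -31.5 kcal/mol) has its classes' saddle points at a median of 27%, the middle third 39%, the third at the uphill end (-9.5 kcal/mol to +39.7 kcal/mol) 51%; this step's class, at -75.4 kcal/mol, is of the first third; for related steps textbooks know this direction, the more downhill the earlier the saddle point, as the Hammond postulate. Eight of ten or more of the steps of this step's class keep within 2 points of its median; allow for as much on a next step of the class; less far the more downhill that next step is. With the geometries unchanged, a better level, ωB97M-V/def2-TZVP, gives this step a reaction energy of -82.9 kcal/mol. At ωB97M-V/def2-TZVP the median reaction energy for this step's class would be about -83 kcal/mol in place of -75.4 kcal/mol.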